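What is actually on the page? The step as drawn is `C1C[N+:9]([O-:6])=[CH:2]C1.CO/[CH:4]=[CH:3]/C>>CO[C@H:4]1[C@H:2]2CCC[N:9]2[O:6][C@@H:3]1C`. One partner is a ring of five atoms. In it, N9 carries O6 and a formal positive charge, O6 carries a formal negative charge, and N9 is double-bonded to C2, a ring carbon with one hydrogen. The other partner is an open-chain alkene: C4 bears a methoxy group, C3 bears a methyl group, and each of the two carbons bears one hydrogen.

The step drawn here, read from left to right, is a 1,3-dipolar cycloaddition of a nitrone to an alkene.

Two bonds form: C2-C4 and O6-C3. C2-N9 drops to a single bond, and C4-C3 drops to a single bond. The path runs through an exo transition state, in which the reacting atoms form a ring of five atoms.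

All of that is drawing, and none of it gives a height. How high is the climb to the saddle point, and from what starting point is it counted? Does the height depend on the level of theory? What happens to it once a continuum surrounds the molecules? And where does the step end?

A height means nothing until its terms are fixed. The setting, unless another is named: electronic energy, ωB97M-V/def2-TZVP//B3LYP-D3(BJ)/def2-SVP, the gas phase, with a barrier measured from the separated molecules.

On those terms, the saddle point carries a 15.0 kcal/mol barrier above the separated molecules, in electronic energy at ωB97M-V/def2-TZVP//B3LYP-D3(BJ)/def2-SVP in the gas phase.

Yet the two partners also form a complex on their way in, and that complex offers a second zero. The same saddle point then has a 19.6 kcal/mol barrier above the complex of the two partners, in electronic energy at ωB97M-V/def2-TZVP//B3LYP-D3(BJ)/def2-SVP in the gas phase.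

How far apart do the two zeros lie? Counted from the complex of the two partners the barrier in electronic energy at B3LYP-D3(BJ)/def2-SVP in the gas phase is 6.8 kcal/mol higher than counted from the separated molecules. One caution: in a basis of this size each partner borrows the other's basis functions once the two are close, which lowers the complex and the transition state by a few kcal/mol against the separated molecules (basis-set superposition).

Next, a sceptic holds the structures fixed and changes the energy method alone. One set of structures, the saddle point and the minima on both sides as optimised at B3LYP-D3(BJ)/def2-SVP, gives a barrier in electronic energy above the separated molecules in the gas phase of 9.9 kcal/mol at B3LYP-D3(BJ)/def2-SVP, 15.9 kcal/mol at B3LYP-D3(BJ)/def2-TZVP, 15.7 kcal/mol at ωB97X-D/6-311+G(d,p), 12.3 kcal/mol at ωB97X-D/def2-SVP and 15.0 kcal/mol at ωB97M-V/def2-TZVP.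

What does each departure from the geometry's own level amount to? With B3LYP-D3(BJ)/def2-SVP as the reference, ωB97X-D/def2-SVP//B3LYP-D3(BJ)/def2-SVP gives a barrier, counted from the separated molecules, that is 2.4 kcal/mol higher, in electronic energy in the gas phase. Next, with B3LYP-D3(BJ)/def2-SVP as the reference, ωB97X-D/6-311+G(d,p)//B3LYP-D3(BJ)/def2-SVP gives a barrier, counted from the separated molecules, that is 5.8 kcal/mol higher, in electronic energy in the gas phase. The third comparison is this: with B3LYP-D3(BJ)/def2-SVP as the reference, B3LYP-D3(BJ)/def2-TZVP//B3LYP-D3(BJ)/def2-SVP gives a barrier, counted from the separated molecules, that is 6.0 kcal/mol higher, in electronic energy in the gas phase.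

The molecules have so far been left bare. Two solvents and two continuum models now give four answers. For the first solvent, the barrier, counted from the separated molecules, rises by 2.5 kcal/mol on the way from the gas phase into a conductor-like polarizable continuum model of toluene, at B3LYP-D3(BJ)/def2-SVP, in electronic energy, and the barrier, counted from the separated molecules, rises by 2.9 kcal/mol on the way from the gas phase into the SMD (solvation model based on density) continuum model of toluene, at B3LYP-D3(BJ)/def2-SVP, in electronic energy. For the second solvent, the barrier, counted from the separated molecules, rises by 4.5 kcal/mol on the way from the gas phase into a conductor-like polarizable continuum model of acetonitrile, at B3LYP-D3(BJ)/def2-SVP, in electronic energy, and the barrier, counted from the separated molecules, rises by 4.4 kcal/mol on the way from the gas phase into the SMD (solvation model based on density) continuum model of acetonitrile, at B3LYP-D3(BJ)/def2-SVP, in electronic energy.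

That leaves the far side of the saddle point, the ring system `CO[C@H]1[C@H]2CCCN2O[C@@H]1C`. The path has a reaction energy of -19.0 kcal/mol between the minima at the two ends of the path, in electronic energy at B3LYP-D3(BJ)/def2-SVP in the gas phase. The step shows a reaction energy of -25.8 kcal/mol between the minima at the two ends of the path, in electronic energy at ωB97M-V/def2-TZVP//B3LYP-D3(BJ)/def2-SVP in the gas phase. Endo and exo go by the alkene's methyl group here, and not by its ether group.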